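Two bonds have to change in `C[C:3](=[S:2])[O:6][c:9]1cccc(C#N)c1>>C[C:3]([S:2][c:9]1cccc(C#N)c1)=[O:6]`: C9-S2 forms and C9-O6 breaks. C9 belongs to a benzene ring, and that ring carries a cyano group in the meta position relative to C9. On the left of the drawing, C3 bears a methyl group, a double bond to S2 and a single bond to O6, and O6 links C3 to the ring through C9. On the right, C3 bears the same methyl group, O6 is doubly bonded to C3, and S2 links C3 to the ring through C9. Read as drawn, O6-C3 rises to a double bond and C3-S2 drops to a single bond. S2 and O6 stay attached to C3 on both sides, and the ring, attached through C9, passes from O6 to S2. The methyl group and the cyano group appear unchanged, the ring stays six-membered, and each side is a neutral molecule with no formal charge. The step drawn here, read from left to right, is a 1,3 shift of an aryl group from oxygen to sulfur in O-aryl thiono compounds.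

The structures leave open how high the path climbs and where its transition state lies. The energies and bonds along the path come from the calculation. Bond orders are Wiberg bond orders in the IAO basis and charges are IAO charges. Unless the sentence names something else, read every energy as electronic energy at B3LYP-D3(BJ)/def2-SVP in the gas phase and every barrier as measured from the minimum at the reactant end of the path. C9 is the atom to look at: its bond to O6 is in place on the left of the drawing, and S2 is the partner it has to reach on the right. 5% of the way along the stretch of the path in which the bonds change, the electronic energy at B3LYP-D3(BJ)/def2-SVP in the gas phase lies 17.0 kcal/mol above the minimum at the reactant end of the path; C9-S2 measures 2.56 Å (bond order 0.08), C9-O6 measures 1.46 Å (0.90).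

Where does the transition state lie? The transition state is reached at 49% of the stretch of the path in which the bonds change. How high is it? The calculation gives a 40.8 kcal/mol barrier at B3LYP-D3(BJ)/def2-SVP in the gas phase, in electronic energy, above the minimum at the reactant end of the path. Beside it stands a 42.7 kcal/mol barrier at ωB97M-V/def2-TZVP//B3LYP-D3(BJ)/def2-SVP in the gas phase, in electronic energy, above the minimum at the reactant end of the path. How far have C9-S2 and C9-O6 moved in bond order at that point? At the transition state the two forming and breaking bonds stand, on average, at 53% of their change in bond order; under 40% counts as early and over 60% as late, so it is central; the per cent of the stretch measures something else, the place on the way. The path runs in one stage.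

Then the same two bonds, C9-S2 and C9-O6, are read again. 98% of the way along the stretch of the path in which the bonds change, the electronic energy at B3LYP-D3(BJ)/def2-SVP in the gas phase lies 12.0 kcal/mol above the minimum at the reactant end of the path; C9-S2 measures 1.95 Å (bond order 0.95), C9-O6 measures 2.28 Å (0.04). The path goes on beyond the point at 98% of that stretch: the energy there is still 23.0 kcal/mol above the minimum at the product end of the path. The step comes with a -11.0 kcal/mol reaction energy at B3LYP-D3(BJ)/def2-SVP in the gas phase, in electronic energy, between the minima at the two ends of the path.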